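Student: Where does the transition state of this ring closure lie, and how high is it?

Tutor: Let us start from the drawing: `FC(F)(F)[C:6]#[N+:7][S-:2].[CH2:3]=[O:4]>>FC(F)(F)[C:6]1=[N:7][S:2][CH2:3][O:4]1`. The step drawn here, read from left to right, is a 1,3-dipolar cycloaddition of a nitrile sulfide to a carbonyl group. Partner A is `FC(F)(F)[C:6]#[N+:7][S-:2]`, which bears S2, C6 and N7, and partner B is `[CH2:3]=[O:4]`, which bears C3 and O4.

In partner A, N7 carries a formal positive charge and S2 a formal negative one, and the trifluoromethyl group sits on C6. The product holds a five-membered ring. Two bonds form, C6-O4 and S2-C3. C6-N7 is drawn triple in partner A and double in the product, and O4-C3 drops to a single bond.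

So what has to be settled? How long are the new contacts at the saddle point? The optimised structure there has a single imaginary frequency of 330i cm-1 and lengths of 1.98 Å for C6-O4 and 2.64 Å for S2-C3 at the transition state. The path ends with C6-O4 measuring 1.35 Å at the product end of the path and S2-C3 measuring 1.87 Å.

One convention for what comes next: by bond order is meant the Wiberg bond order in the IAO basis, by charge the IAO charge, at B3LYP-D3(BJ)/def2-SVP. How far has each new bond come on that scale? The saddle point has C6-O4 with a bond order of 0.28 at the transition state and S2-C3 with a bond order of 0.34. Its old multiple bonds show C6-N7 with a bond order of 2.24 and O4-C3 with a bond order of 1.63. In terms of progress, C6-O4 has covered 26% of the way to its product bond order, and S2-C3 has covered 33% of the way to its product bond order. That answers your question of place: this is an early transition state, since the two forming bonds have made 29% of their change in bond order on average at the transition state. Does the path pause anywhere? In the calculation, along the path the bonds change in one stage.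

Now the energies. Here the level is M06-2X/def2-TZVP//B3LYP-D3(BJ)/def2-SVP in the gas phase, energies are told in electronic energy and a barrier is measured from the complex of the two partners, save where something else is named. What does it cost to bend each partner into its saddle-point shape? Here the electronic distortion energy of partner A at B3LYP-D3(BJ)/def2-SVP in the gas phase, 15.3 kcal/mol, is larger than that of partner B, 3.3 kcal/mol. Set against that cost stands an electronic interaction energy of -18.0 kcal/mol between the two distorted partners at the transition state at B3LYP-D3(BJ)/def2-SVP in the gas phase.

Does either pairing of frontier orbitals stand apart? Computed, the gap from the HOMO of partner A to the LUMO of partner B at B3LYP-D3(BJ)/def2-SVP, 5.7 eV, and the gap from the HOMO of partner B to the LUMO of partner A at B3LYP-D3(BJ)/def2-SVP, 5.7 eV, are about the same.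

How high is the step, then? The calculation gives a barrier that comes to 9.1 kcal/mol above the complex of the two partners, in electronic energy at M06-2X/def2-TZVP//B3LYP-D3(BJ)/def2-SVP in the gas phase.

And where does the step end? It ends at a reaction energy that comes to -43.3 kcal/mol between the minima at the two ends of the path, in electronic energy at M06-2X/def2-TZVP//B3LYP-D3(BJ)/def2-SVP in the gas phase.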